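What barrier and what transition state belong to the step `COC(=O)C[N+:9](=[CH2:7])[O-:5].N#CC[C:6]#[CH:3]>>COC(=O)C[N:9]1[CH2:7][CH:3]=[C:6](CC#N)[O:5]1`?

The forecaster could see the structures, the bonds that change, the level and the medium, and it could see no number of the calculation. The step drawn here, read from left to right, is a 1,3-dipolar cycloaddition of a nitrone to an alkyne. Partner A is `[CH2:7]=[N+:9]([O-:5])CC(=O)OC`, which bears O5, C7 and N9, and partner B is `[CH:3]#[C:6]CC#N`, which bears C3 and C6. In the drawing, C7 is the methylene end of the nitrone and N9 carries a methylene group bearing the ester group. C3 is the terminal carbon of the alkyne and C6 carries the cyanomethyl group. Two bonds form, C7-C3 and O5-C6. The product has a five-membered ring of N9, C7, C3, C6 and O5. C7-N9 drops to a single bond and C3-C6 drops to a double bond.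

The forecaster reasoned that the triple bond would be stiff and its pi system poorly polarized. It concluded that the alkyne should be a poor partner for the nitrone. It also reasoned that joining two molecules should cost entropy. From these costs it guessed the height of the barrier. The forecaster expected a strongly exergonic step, since two new bonds would form at the cost of two pi bonds and the nitrone would lose its charge separation. It therefore expected an early transition state with both forming bonds still long. It reasoned that the oxygen terminus would be the more polarizable end and that the substituted carbon C6 would be the harder one to reach. On those grounds the forecaster expected C7-C3 to be shorter than O5-C6 at the transition state, and it guessed a length for each.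

Now the calculation. The setting, unless another is named: free energy (low modes after Grimme, 1 M), ωB97M-V/def2-TZVP//B3LYP-D3(BJ)/def2-SVP, the gas phase, with a barrier measured from the separated molecules. The path runs in one stage. The calculation gives a 20.4 kcal/mol barrier above the separated molecules, in free energy (low modes after Grimme, 1 M) at ωB97M-V/def2-TZVP//B3LYP-D3(BJ)/def2-SVP in the gas phase. The blind forecast of 24.0 kcal/mol for the barrier in free energy (low modes after Grimme, 1 M) above the separated molecules at ωB97M-V/def2-TZVP//B3LYP-D3(BJ)/def2-SVP in the gas phase lies 3.6 kcal/mol over the calculated value. For the step as a whole it has a reaction energy that comes to -40.6 kcal/mol between the separate, relaxed molecules of the two sides, in free energy (low modes after Grimme, 1 M) at ωB97M-V/def2-TZVP//B3LYP-D3(BJ)/def2-SVP in the gas phase.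

What does the climb consist of? Deforming partner A takes an electronic distortion energy of partner A of 12.8 kcal/mol at B3LYP-D3(BJ)/def2-SVP in the gas phase. Deforming partner B takes an electronic distortion energy of partner B of 9.3 kcal/mol at B3LYP-D3(BJ)/def2-SVP in the gas phase. Opposite these stands an electronic interaction energy of -20.8 kcal/mol between the two distorted partners at the transition state at B3LYP-D3(BJ)/def2-SVP in the gas phase.

Next come the forming bonds. The optimised saddle point has a C7-C3 distance of 2.21 Å at the transition state. The forecast of 2.15 Å for C7-C3 is 0.06 Å shorter than the calculated value and counts as a hit. The other new bond stands at an O5-C6 distance of 2.13 Å. The forecast of 2.30 Å for O5-C6 is 0.17 Å longer than the calculated value. The guess that C7-C3 would be shorter than O5-C6 does not hold. For scale, the path ends with a C7-C3 distance of 1.51 Å at the product end of the path and an O5-C6 distance of 1.36 Å.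

How far have the bonds come in electronic terms? The charges are IAO charges and the bond orders are of Wiberg's kind, in the IAO basis, at B3LYP-D3(BJ)/def2-SVP. The saddle point shows a C7-C3 bond order of 0.34 at the transition state and an O5-C6 bond order of 0.28. The bonds that were present from the start stand at a C7-N9 bond order of 1.41, a C3-C6 bond order of 2.52 and an N9-O5 bond order of 1.23. Between the two molecules, partner A has given up 0.04 e of charge at the transition state, and partner B has taken up 0.04 e of charge at the transition state. On the forming bonds, C7-C3 has covered 33% of the way to its product bond order at the transition state, and O5-C6 has covered 27% of the way to its product bond order. On average the two forming bonds stand at 30% of their change in bond order, and the calculation puts a synchronicity of 0.90 at the transition state. As for the look of the saddle point, the blind forecast that the transition state would be early holds: this is an early transition state.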